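The question is what barrier the step `C[NH:5]/[C:7](N)=[N:1]\[C:4]#N>>C[NH:5][C:4]#N.N[C:7]#[N:1]` has and what its transition state looks like.

The forecaster could see the two sides of this equation, the bonds that change, the level and the medium; it could see no number of the calculation. The structures can be read as follows. In the reactant, N5 carries a methyl group and one hydrogen and is bonded to C7. C7 also carries an amino group and is double-bonded to N1. N1 is bonded to C4, the carbon of a cyano group. On the way to the products, N5-C4 forms, and N1-C4 and N5-C7 break. C7-N1 rises to a triple bond. In the product `C[NH:5][C:4]#N`, N5 is bonded to C4, which keeps its nitrile nitrogen. In the product `[N:1]#[C:7]N`, the amino group remains on C7. At the transition state the reacting atoms N5, C7, N1 and C4 form a ring of four atoms.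

From these structures the forecaster reasoned that N5 would move from C7 to C4 in one four-center transfer. It pictured N5 carrying its lone pair toward the electrophilic carbon C4. The forecaster expected the electron pair of the N5-C7 bond to stay on C7, which is a mistake: in this picture that pair must leave with N5. It also expected the pair of the N1-C4 bond to fall back onto N1. The forecaster judged that a four-center shift of this kind would carry an intrinsic cost. It argued that breaking the partly double N1-C4 bond would add to that cost. The amino group on C7 and the methyl group on N5 should help, but neither should remove the cost. The forecaster inferred its barrier from these considerations. It reasoned that splitting the conjugated framework into two separate molecules would cost energy, so the transition state should lean toward the product side and be late. It expected both partial bonds to share one range of lengths, with the breaking N1-C4 a little longer than the forming N5-C4.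

Now to the calculation, which locates a saddle point with a single imaginary frequency of 517i cm-1, and the path has a single stage. Next comes the height of this saddle point. Unless something else is named, an energy here is an electronic energy at ωB97M-V/def2-TZVP on geometries from B3LYP-D3(BJ)/def2-SVP in the gas phase, and a barrier is counted from the minimum at the reactant end of the path. Keeping the structures of the saddle point and of the minima on both sides as B3LYP-D3(BJ)/def2-SVP gave them, the barrier in electronic energy above the minimum at the reactant end of the path in the gas phase is 91.8 kcal/mol at B3LYP-D3(BJ)/def2-SVP, 90.9 kcal/mol at M06-2X/def2-TZVP and 89.6 kcal/mol at ωB97M-V/def2-TZVP. The blind forecast of 48.0 kcal/mol for the barrier in electronic energy above the minimum at the reactant end of the path at ωB97M-V/def2-TZVP//B3LYP-D3(BJ)/def2-SVP in the gas phase was 41.6 kcal/mol too low. The two ends of the path are linked by a reaction energy of 23.5 kcal/mol in electronic energy between the minima at the two ends of the path at ωB97M-V/def2-TZVP//B3LYP-D3(BJ)/def2-SVP in the gas phase.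

The geometry of the ring is the next matter. The bond that forms shows an N5-C4 distance of 1.32 Å at the product end of the path, against an N5-C4 distance of 1.47 Å at the transition state. The forecast of 1.80 Å for N5-C4 was 0.33 Å too long. Of the two bonds that break, the one between N1 and C4 shows an N1-C4 distance of 1.32 Å at the reactant end of the path, against an N1-C4 distance of 1.96 Å at the transition state. The forecast of 1.90 Å for N1-C4 was 0.06 Å too short, which counts as a hit. The other one shows an N5-C7 distance of 1.36 Å at the reactant end of the path, against an N5-C7 distance of 1.67 Å at the transition state. N5-C7 at the transition state, 1.67 Å, is shorter than N1-C4, 1.96 Å. In the imaginary mode, the motion is shared out among these bonds: of the stretching of the three forming and breaking bonds in the imaginary mode, N5-C7 makes up 51%, and of the stretching of the three forming and breaking bonds in the imaginary mode, N1-C4 makes up 44%.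

What remains is the electronic description of the saddle point. Here, by bond order is meant the Wiberg bond order in the IAO basis, by charge the IAO charge, at B3LYP-D3(BJ)/def2-SVP. The optimised structure has N5-C4 with a bond order of 0.89 at the transition state, N1-C4 with a bond order of 0.36 and N5-C7 with a bond order of 0.62. Beside these stands C7-N1 with a bond order of 2.10. The atoms of the ring carry these charges: C7 has 0.39 e on C7 at the reactant end of the path, against 0.26 e on C7 at the transition state. For N5 the values are -0.32 e on N5 at the reactant end of the path, against -0.18 e on N5 at the transition state. Progress can be stated bond by bond. N5-C4 has made 71% of its change in bond order. N1-C4 has made 72% of its change in bond order. N5-C7 has made 49% of its change in bond order. At the transition state, N1-C4 is further along than N5-C7. On average the three forming and breaking bonds stand at 64% of their change in bond order at the transition state. As for the look of the saddle point, the blind forecast that the transition state would be late holds: this is a late transition state.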